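`CC(C)C[N+:5](=[CH2:1])[CH-:8]/[CH:6]=[CH:9]\[CH3:4]`

I start with the bonds. H4-C4 has to break and H4-C1 has to form, in this reaction as drawn: `CC(C)C[N+:5](=[CH2:1])[CH-:8]/[CH:6]=[CH:9]\[CH3:4]>>CC(C)C[N:5]([CH3:1])/[CH:8]=[CH:6]\[CH:9]=[CH2:4]`. As drawn, from left to right, this step is a [1,6] shift of hydrogen from a methyl group, cis to the dipole on the far carbon of the vinyl group, to the methylene end of a vinyl azomethine ylide, giving an N-methyl-1-aminodiene.

I read the reactant atom by atom. N5 carries the formal plus charge and a double bond to C1. C8, bonded to N5, carries the formal minus charge. C8 is bonded to C6, C6 has a double bond to C9, and C9 is bonded to C4. C4 is a methyl carbon, and H4 is one of its three hydrogens. So the chain that links the two ends runs C4, C9, C6, C8, N5, C1. The branched alkyl group on N5 stays outside that chain.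

Now the product. C1 is a methyl carbon and holds the former H4. C4 is a terminal methylene carbon. The drawing has no formal charges. Comparing the two drawings, I see other bonds change as well: N5-C1 drops to a single bond, C6-C8 rises to a double bond, C9-C6 drops to a single bond, and C4-C9 rises to a double bond. The drawings settle that much. The energies and the place of the saddle point are still open.

I work in one setting: the setting, unless another is named: electronic energy, B3LYP-D3(BJ)/def2-SVP, the gas phase, with a barrier measured from the minimum at the reactant end of the path. Bond orders are Wiberg bond orders in the IAO basis and charges are IAO charges. The path has a single stage.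

I fix my eye on H4 and its two carbons, C4 and C1. 25% of the way along the stretch of the path in which the bonds change, the electronic energy at B3LYP-D3(BJ)/def2-SVP in the gas phase lies 2.7 kcal/mol above the minimum at the reactant end of the path; H4-C1 measures 1.73 Å (bond order 0.18), H4-C4 measures 1.16 Å (0.76).

Where does the transition state lie? The transition state is reached at 41% of the stretch of the path in which the bonds change.

How high does it stand? The climb comes out as a barrier of 3.7 kcal/mol at B3LYP-D3(BJ)/def2-SVP in the gas phase, in electronic energy, above the minimum at the reactant end of the path. Beside that stands a barrier of 6.2 kcal/mol at ωB97M-V/def2-TZVP//B3LYP-D3(BJ)/def2-SVP in the gas phase, in electronic energy, above the minimum at the reactant end of the path.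

How far have the bond changes come there? Judged by how far the bond changes have come at the transition state, 34% on average (under 40% early, over 60% late), the transition state is early; the per cent of the stretch says where it lies on the way, which is another measure.

I go on to C1 and C4, with H4 between them. 50% of the way along the stretch of the path in which the bonds change, the electronic energy at B3LYP-D3(BJ)/def2-SVP in the gas phase lies 2.3 kcal/mol above the minimum at the reactant end of the path; H4-C1 measures 1.40 Å (bond order 0.51), H4-C4 measures 1.39 Å (0.43). From the point at 50% of that stretch the energy has 24.1 kcal/mol yet to fall to the minimum at the product end of the path. The whole step carries a reaction energy of -21.8 kcal/mol at B3LYP-D3(BJ)/def2-SVP in the gas phase, in electronic energy, between the minima at the two ends of the path.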